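Bonds to make and break in `CC(C)O[C:5]([N-:9][N+:4]#[C:8]C)=[O:1]>>CC(C)O[c:5]1[n:9][n:4][c:8](C)[o:1]1`: the one to make is C8-O1, and none has to be cut. Notes on the reactant: it is an open chain, neutral overall, with a formal plus on N4 and a formal minus on N9. Reading along the chain, a methyl group sits on C8, C8 is triple-bonded to N4, N4 is single-bonded to N9, and N9 is single-bonded to the carbonyl carbon C5. N4 and N9 carry no other group. C5 holds the double-bonded oxygen O1 and an isopropoxy group, attached through its own oxygen. That places the reacting oxygen O1 at one end of the chain and the methyl-bearing C8 at the other. The new bond comes with three changes of bond type: C5-O1 drops to a single bond, N9-C5 rises to a double bond, and C8-N4 drops from triple to double. The product is a neutral five-membered ring of O1, C5, N9, N4 and C8, with both formal charges gone. O1 now bridges the two ring carbons, C5 with its isopropoxy group and C8 with its methyl group.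

Of this reaction's class 30 reactions are computed by us and summarised on a card (the numbers of one class's reactions, counted together); each is, as drawn, a ring closure of an N-acyl nitrile imine to a 1,3,4-oxadiazole; without exception they start from a nitrile imine whose nitrile carbon bears a carbon group and whose end nitrogen bears an acyl group, an alkoxycarbonyl group or a carbonyl group with a group bound through sulfur. The setting: electronic energy, ωB97M-V/def2-TZVP//B3LYP-D3(BJ)/def2-SVP, the gas phase; a barrier is measured from the minimum at the reactant end of the path. The card's barriers have a median of 4.9 kcal/mol; eight of ten lie between 4.3 kcal/mol and 5.7 kcal/mol. As an estimate for a member left out, the median of the others has a mean absolute error of 0.6 kcal/mol; for 93% of the members it lies within two kcal/mol. For this reaction, left out of the count, the card says 4.9 kcal/mol. This reaction's calculated barrier is 9.3 kcal/mol. The range of eight in ten of the card's barriers has this one over its upper end. The estimate stands 4.4 kcal/mol too low, which is larger than the 0.6 kcal/mol that the card errs by on the mean. At the saddle point, C8-O1 measures 2.26 Å to 2.33 Å in eight of ten of the card's reactions, 2.32 Å by the card's estimate and 2.18 Å in the calculation.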